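What does "the barrier" mean for the step `CS[CH:9]=[C:4]=O.Fc1cc(F)cc([CH:1]=[O:7])c1>>CS[C@H:9]1[C:4](=O)[O:7][C@H:1]1c1cc(F)cc(F)c1`, and which numbers can be quoted for it?

C9 carries a methylthio group and one hydrogen, and it is doubly bonded to C4, which also bears a doubly bonded oxygen. C1 is the aldehyde carbon: it carries one hydrogen and a phenyl ring with two fluorine atoms, and it is doubly bonded to O7. In the product C9-C1 forms and C4-O7 forms, while C9-C4 drops to a single bond and C1-O7 drops to a single bond. The drawn product holds a four-membered ring with one oxygen among its ring atoms.

What stands open concerns the height of the saddle point of this step. How high does it stand above the two separated molecules when only the electronic energy is counted? What happens to that height once vibrations enter? Which value belongs to the free energy, and does that value depend on how the low modes and the standard state are treated?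

As the convention for this answer, the level is ωB97M-V/def2-TZVP//B3LYP-D3(BJ)/def2-SVP in the gas phase and the energies are given in electronic energy, unless something else is named; a barrier is counted from the separated molecules. Starting from the bare electronic energy, the calculation finds a barrier in electronic energy above the separated molecules at ωB97M-V/def2-TZVP//B3LYP-D3(BJ)/def2-SVP in the gas phase that comes to 23.0 kcal/mol.

The ladder of kinds of energy begins with the zero-point term. Going from electronic energy to electronic energy with zero-point energy at B3LYP-D3(BJ)/def2-SVP in the gas phase raises the barrier, counted from the separated molecules, by 1.1 kcal/mol. With that term included, the step has a barrier in electronic energy with zero-point energy above the separated molecules at ωB97M-V/def2-TZVP//B3LYP-D3(BJ)/def2-SVP in the gas phase that comes to 24.1 kcal/mol.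

Thermal terms bring the enthalpy as the next rung. Going from electronic energy to enthalpy at B3LYP-D3(BJ)/def2-SVP in the gas phase moves the barrier, counted from the separated molecules, by 0.6 kcal/mol, which counts as about the same. Read as enthalpy, the step has a barrier in enthalpy above the separated molecules at ωB97M-V/def2-TZVP//B3LYP-D3(BJ)/def2-SVP in the gas phase that comes to 23.6 kcal/mol.

The free energy of activation is the difference in Gibbs free energy between the saddle point and the separated starting molecules at a chosen temperature and standard state. With that definition in hand, the harmonic treatment comes next. Going from electronic energy to free energy (harmonic, 1 atm) at B3LYP-D3(BJ)/def2-SVP in the gas phase raises the barrier, counted from the separated molecules, by 13.7 kcal/mol. The step then has a barrier in free energy (harmonic, 1 atm) above the separated molecules at ωB97M-V/def2-TZVP//B3LYP-D3(BJ)/def2-SVP in the gas phase that comes to 36.7 kcal/mol.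

The treatment of the low modes is the next setting to vary. Going from electronic energy to free energy (low modes after Grimme, 1 atm) at B3LYP-D3(BJ)/def2-SVP in the gas phase raises the barrier, counted from the separated molecules, by 15.0 kcal/mol. For the saddle point this means a barrier in free energy (low modes after Grimme, 1 atm) above the separated molecules at ωB97M-V/def2-TZVP//B3LYP-D3(BJ)/def2-SVP in the gas phase that comes to 38.0 kcal/mol.

The standard state is the remaining setting, and it applies to both treatments just named. Going from electronic energy to free energy (harmonic, 1 M) at B3LYP-D3(BJ)/def2-SVP in the gas phase raises the barrier, counted from the separated molecules, by 11.8 kcal/mol. Treated harmonically, the step has a barrier in free energy (harmonic, 1 M) above the separated molecules at ωB97M-V/def2-TZVP//B3LYP-D3(BJ)/def2-SVP in the gas phase that comes to 34.8 kcal/mol. Going from electronic energy to free energy (low modes after Grimme, 1 M) at B3LYP-D3(BJ)/def2-SVP in the gas phase raises the barrier, counted from the separated molecules, by 13.1 kcal/mol. With both settings in place, the step has a barrier in free energy (low modes after Grimme, 1 M) above the separated molecules at ωB97M-V/def2-TZVP//B3LYP-D3(BJ)/def2-SVP in the gas phase that comes to 36.1 kcal/mol.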